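Start where nothing has yet changed and ask what is there. One partner is `C=C[C:8]#[N+:4][O-:1]`: a vinyl group on C8, then C8, N4 and O1 in a row, with a formal positive charge on N4 and a formal negative charge on O1. The other partner is `O=C1CCC[CH:6]=[C:5]1Cl`: a six-membered ring with a ketone, a chlorine on C5, and a double bond from C5 to C6. C5 stands next to the carbonyl carbon, and C6 carries one hydrogen.

What has to happen to reach `C=C[C:8]1=[N:4][O:1][C@H:6]2CCCC(=O)[C@@:5]12Cl`? C8-C5 forms, and O1-C6 forms. C5-C6 drops to a single bond. C8-N4, drawn triple in the reactant, is drawn double in the product. The new ring holds five atoms, O1, N4, C8, C5 and C6, and it shares the edge C5-C6 with the six-membered ring. C5 keeps its chlorine and C6 keeps its hydrogen, and both become stereocentres.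

The drawing leaves several things open. How many stages does the path have? Where on it does the transition state stand, and how high? How far has each of the two new bonds come there?

Before any answer counts, the terms must be fixed. On energies, barriers are counted from the complex of the two partners; unless something else is named they are given in electronic energy, in the gas phase, at B3LYP-D3(BJ)/def2-SVP. On bonding, the bond orders are of Wiberg's kind, in the IAO basis.

The two contacts to look at are those of C8 with C5 and of O1 with C6. How wide are these gaps at the start of the stretch, and what has been paid by then? In the calculation, at 1% of the stretch of the path in which the bonds change the electronic energy at B3LYP-D3(BJ)/def2-SVP in the gas phase is 8.4 kcal/mol above the complex of the two partners, with C8-C5 at 2.64 Å (bond order 0.04), O1-C6 at 2.49 Å (0.06).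

Next, the shape of what lies beyond that point. Is there a resting place on the way? Here the path has a single stage.

Then the top of the path must be located. Along the computed path, the transition state comes at 40% of the stretch of the path in which the bonds change. Position on the path is one measure; the bonds themselves give another, and judged by how far the bond changes have come, the transition state is early. The reacting atoms form a ring of five atoms there.

How do the two new bonds compare at that place? The bond orders say that at the transition state, O1-C6 and C8-C5 are about equally far along. A further mark exists for each bond along the path. For the carbon-carbon bond, C8-C5 is half changed at 54% of the stretch of the path in which the bonds change. For the carbon-oxygen bond, O1-C6 is half changed at 54% of that stretch.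

Now the height. The optimised saddle point has a barrier in electronic energy above the complex of the two partners at B3LYP-D3(BJ)/def2-SVP in the gas phase that comes to 18.0 kcal/mol. One method alone is thin ground for a number, and a second energy on the same geometry yields a barrier in electronic energy above the complex of the two partners at ωB97M-V/def2-TZVP//B3LYP-D3(BJ)/def2-SVP in the gas phase that comes to 19.5 kcal/mol.

What remains is the product end, where the same two distances and the energy are to be looked at again: at 100% of the stretch of the path in which the bonds change the electronic energy at B3LYP-D3(BJ)/def2-SVP in the gas phase is 20.2 kcal/mol below the complex of the two partners, with C8-C5 at 1.58 Å (bond order 0.93), O1-C6 at 1.56 Å (0.85).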